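`[O:7]=[CH2:8].C=N[CH:3]([NH2:6])[CH2:4]C`

Which bonds have to be made and broken among C8, O7, H6, N6, C3 and C4 in `[O:7]=[CH2:8].C=N[CH:3]([NH2:6])[CH2:4]C>>[H]/[N:6]=[CH:3]/N=C.C[CH2:4][CH2:8][OH:7]`? In this step a carbon-carbon bond forms, a hydrogen-oxygen bond forms, a carbon-carbon bond breaks, a hydrogen-nitrogen bond breaks, a carbon-nitrogen single bond becomes a double bond and a carbon-oxygen double bond becomes a single bond; the steps of its class, steps that start from two molecules, taken from a public data set and computed anew, all share this pattern of bonds between the same elements. Membership goes by the changing bonds and by which of them share an atom, not by what else the molecules bear; the largest member has 10 non-hydrogen atoms.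

Take the two molecules in turn, and you will see what each one brings. The small one, `[CH2:8]=[O:7]`, is formaldehyde: C8 carries two hydrogens and a double bond to O7. The other, `C=N[CH:3]([NH2:6])[CH2:4]C`, is built around C3. What does C3 bear? You find one hydrogen, the amino nitrogen N6, an ethyl group attached through its methylene carbon C4, and an imine nitrogen whose double bond runs to a terminal methylene carbon. H6 is one of the two hydrogens on N6.

Now look at the changes in pairs. C4-C3 breaks and C8-C4 is a new bond, which carries the ethyl group over to C8. H6-N6 breaks and O7-H6 forms, which hands H6 from nitrogen to oxygen. C3-N6 rises to a double bond, and C8-O7 drops to a single bond. At the saddle point these six reacting atoms form a ring.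

What is new in the products? In the alcohol `C[CH2:4][CH2:8][OH:7]`, O7 bears the former H6 and C8 bears the ethyl group; in `[H]/[N:6]=[CH:3]/N=C`, N6 bears its remaining hydrogen.

Geometries from B3LYP-D3(BJ)/def2-SVP; on them electronic energies in the gas phase, barriers from the separated molecules. +10.8 kcal/mol: by so much this step's barrier moves from B3LYP-D3(BJ)/def2-SVP, 61.0 kcal/mol, to ωB97M-V/def2-TZVP, 71.8 kcal/mol. Over 98 steps of the class, computed alike, that change has a median of +10.1 kcal/mol; its middle eight tenths run from +8.2 kcal/mol to +12.1 kcal/mol: this step lies inside that span. Take the barrier at B3LYP-D3(BJ)/def2-SVP of a next step computed alike and add the median of its class; the barrier at ωB97M-V/def2-TZVP should lie within 2.0 kcal/mol of that: the sum lay that near in eight of ten or more of the steps counted. Taken as it is, this step's barrier at B3LYP-D3(BJ)/def2-SVP misses the one at ωB97M-V/def2-TZVP by 10.8 kcal/mol; the class's median added gives a sum of 71.1 kcal/mol, 0.7 kcal/mol away: within the allowance. This step is one of the 98 steps counted.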